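The same two molecules can join in two ways, and the discussion starts with what each way does to them. One partner is `C1CC1[N+:8](=[CH2:7])[O-:3]`. In it C7 is doubly bonded to N8, N8 bears a formal positive charge, a cyclopropyl group and O3, and O3 bears a formal negative charge. The other partner is `CC(C)C[C:6]#[CH:2]`. Its triple bond joins the terminal carbon C2 to C6, and C6 carries a branched chain of four carbons. C7 and O3 are the two ends that must each bond to a carbon of the triple bond, and there are two ways of pairing them.

On the substituted carbon at carbon path, drawn as `C1CC1[N+:8](=[CH2:7])[O-:3].CC(C)C[C:6]#[CH:2]>>CC(C)C[C:6]1=[CH:2][O:3][N:8](C2CC2)[CH2:7]1`, C7-C6 forms and O3-C2 forms. On the substituted carbon at oxygen path, drawn as `C1CC1[N+:8](=[CH2:7])[O-:3].CC(C)C[C:6]#[CH:2]>>CC(C)C[C:6]1=[CH:2][CH2:7][N:8](C2CC2)[O:3]1`, C7-C2 forms and O3-C6 forms. In both drawn products C7-N8 drops to a single bond, C2-C6 drops to a double bond, and a ring of five atoms closes through N8, O3, C7, C2 and C6. The drawn products differ in one respect: C6, the carbon that bears the chain, is bonded to C7 in one and to O3 in the other.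

That leaves several questions open. How high is the barrier on each path, and how wide is the gap between them? How far along are the two transition states, and how do they differ? Which product lies lower in energy?

The barriers come first, and unless something else is named, an energy here is an electronic energy at ωB97M-V/def2-TZVP on geometries from B3LYP-D3(BJ)/def2-SVP in the gas phase and a barrier is counted from the separated molecules. For this pair of paths, going from the substituted carbon at oxygen path to the substituted carbon at carbon path raises the barrier in electronic energy above the separated molecules at ωB97M-V/def2-TZVP//B3LYP-D3(BJ)/def2-SVP in the gas phase by 2.4 kcal/mol, from 13.5 kcal/mol to 15.9 kcal/mol. The substituted carbon at oxygen path is favoured over the substituted carbon at carbon path, of the paths computed.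

The next matter is the two transition states, in each of which the reacting atoms form a ring of five. For what comes now, bond orders are Wiberg bond orders in the IAO basis and charges are IAO charges, at B3LYP-D3(BJ)/def2-SVP. How far along the path do they stand? The transition state is early in both paths. The two paths are about the same in the mean share of their change in bond order that the two forming bonds have made and the charge on C7, all at the transition state.

The remaining comparison concerns what differs. How even is the progress of the two new bonds on each path? The synchronicity at the transition state of the substituted carbon at oxygen path, 0.83, is smaller than that at the transition state of the substituted carbon at carbon path, 0.89. What, then, of the charges on the atoms that the two paths pair differently? O3 meets a different carbon on each path, and the charge on O3 at the transition state of the substituted carbon at oxygen path, -0.46 e, is more negative than that at the transition state of the substituted carbon at carbon path, -0.43 e. For the two carbons of the former triple bond, the calculation has a charge of -0.28 e on C2 at the transition state of the substituted carbon at oxygen path beside a charge of 0.03 e on C6. The rival saddle point has a charge of -0.18 e on C2 at the transition state of the substituted carbon at carbon path beside a charge of -0.07 e on C6.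

The two ends of the paths remain to be compared: `CC(C)C[C:6]1=[CH:2][CH2:7][N:8](C2CC2)[O:3]1`, with O3 bonded to C6, and `CC(C)C[C:6]1=[CH:2][O:3][N:8](C2CC2)[CH2:7]1`, with O3 bonded to C2. The reaction energy in electronic energy between the separate, relaxed molecules of the two sides at ωB97M-V/def2-TZVP//B3LYP-D3(BJ)/def2-SVP in the gas phase on the substituted carbon at oxygen path, -52.8 kcal/mol, is lower than that on the substituted carbon at carbon path, -49.1 kcal/mol.

The barriers can also be set side by side at the level used for the geometries. The barrier in electronic energy above the separated molecules at B3LYP-D3(BJ)/def2-SVP in the gas phase on the substituted carbon at carbon path, 11.2 kcal/mol, is higher than that on the substituted carbon at oxygen path, 8.7 kcal/mol.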